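`FC(F)C/[C:7](=[O+:8]/[O-:3])[CH2:2]C(F)F`

Two identical chains flank the reacting centre of the reactant: C7 bears two methylene groups, and each of them carries a difluoromethyl group. The step as drawn is `FC(F)C/[C:7](=[O+:8]/[O-:3])[CH2:2]C(F)F>>FC(F)C/[C:7]([O:8][OH:3])=[CH:2]/C(F)F`. The step drawn here, read from left to right, is a 1,4-shift of a hydrogen from the syn alkyl group of a carbonyl oxide to its end oxygen. One of the two methylene carbons is C2, which holds the hydrogen H2, another hydrogen and its difluoromethyl group. C7 is joined to O8 by a double bond, and O8 is joined to the end oxygen O3 by a single bond; as drawn, O8 carries a formal positive charge and O3 a formal negative charge. H2 passes from C2 to O3: H2-C2 breaks and H2-O3 forms. C2-C7 rises to a double bond, and C7-O8 drops to a single bond. The product is neutral as drawn: a hydroperoxy group now stands on C7, with the former H2 on O3, and C2 bears one hydrogen and the difluoromethyl group. Electronic energies in the gas phase, barriers from the reactant at its lowest located minimum; both levels on geometries from B3LYP-D3(BJ)/def2-SVP. From B3LYP-D3(BJ)/def2-SVP to ωB97M-V/def2-TZVP this step's barrier goes from 18.2 kcal/mol to 17.1 kcal/mol: by -1.1 kcal/mol. In its class, 52 steps computed alike, the same change comes to +0.1 kcal/mol in the median and to between -0.9 kcal/mol and +0.8 kcal/mol in eight of ten: this step lies under the lower end of that span. A small median move, +0.1 kcal/mol: the allowance is what to mind; the barrier at ωB97M-V/def2-TZVP of a next step computed alike is estimated by its barrier at B3LYP-D3(BJ)/def2-SVP with the class's median added, give or take 1.0 kcal/mol: of the steps counted, eight of ten or more bear that out. If nothing is added, this step's barrier at B3LYP-D3(BJ)/def2-SVP is 1.1 kcal/mol off the one at ωB97M-V/def2-TZVP; once the median is added the distance is 1.2 kcal/mol (the sum: 18.3 kcal/mol): outside the allowance; on this step the median added makes the miss larger, not smaller. This step belongs to the 52 steps counted.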